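In the alkene `[CH2:2]=[C:4](C)C(F)F`, the double bond joins a methylene end, C2, to C4, and C4 carries two further groups: a methyl group and a difluoromethyl group. In the peracid `CC(C)[C:10](=[O:9])[O:5][OH:7]`, the oxygen O7 carries the hydrogen H7 and is bonded to O5; O5 sits on the carbonyl carbon C10, which also bears the carbonyl oxygen O9 and an isopropyl group. The whole change, with its labels, is `C[C:4](C(F)F)=[CH2:2].CC(C)[C:10](=[O:9])[O:5][OH:7]>>C[C@@:4]1(C(F)F)[CH2:2][O:7]1.CC(C)[C:10]([OH:9])=[O:5]`. The step drawn here, read from left to right, is an epoxidation of an alkene by a peracid (the Prilezhaev reaction).

Reading across the arrow, O7 leaves the peracid and ends up in a three-membered ring with C2 and C4. C2-O7 forms, C4-O7 forms, and O7-O5 breaks. H7 passes from O7 to O9, so O7-H7 breaks and H7-O9 forms. C2-C4 drops to a single bond. In the acid that remains, C10-O9 drops to a single bond and O5-C10 rises to a double bond. All of these changes belong to the same step.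

The saddle point of this step and the minima on both sides were optimised at B3LYP-D3(BJ)/def2-SVP. Energies at B3LYP-D3(BJ)/def2-TZVP and at ωB97M-V/def2-TZVP are single points on those geometries. How far does the barrier differ from the geometry's own level to each of the others? And how high is it at each? What follows is electronic energy at B3LYP-D3(BJ)/def2-SVP in the gas phase wherever nothing else is named, with each barrier counted from the separated molecules.

The shifts come before the barriers themselves. The first of the other levels changes the basis set alone: with B3LYP-D3(BJ)/def2-SVP as the reference, B3LYP-D3(BJ)/def2-TZVP//B3LYP-D3(BJ)/def2-SVP gives a barrier, counted from the separated molecules, that is 2.5 kcal/mol higher, in electronic energy in the gas phase. The second changes both functional and basis set: with B3LYP-D3(BJ)/def2-SVP as the reference, ωB97M-V/def2-TZVP//B3LYP-D3(BJ)/def2-SVP gives a barrier, counted from the separated molecules, that is 11.9 kcal/mol higher, in electronic energy in the gas phase.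

The barriers themselves stand in the same order. The starting value is a 13.9 kcal/mol barrier in electronic energy above the separated molecules at B3LYP-D3(BJ)/def2-SVP in the gas phase. Next comes a 16.4 kcal/mol barrier in electronic energy above the separated molecules at B3LYP-D3(BJ)/def2-TZVP//B3LYP-D3(BJ)/def2-SVP in the gas phase. The third value is a 25.8 kcal/mol barrier in electronic energy above the separated molecules at ωB97M-V/def2-TZVP//B3LYP-D3(BJ)/def2-SVP in the gas phase.

How do the two sides of the arrow lie against each other at these levels? The step comes out with a -48.5 kcal/mol reaction energy in electronic energy between the separate, relaxed molecules of the two sides at B3LYP-D3(BJ)/def2-SVP in the gas phase. Next comes a -44.9 kcal/mol reaction energy in electronic energy between the separate, relaxed molecules of the two sides at B3LYP-D3(BJ)/def2-TZVP//B3LYP-D3(BJ)/def2-SVP in the gas phase. The third value is a -49.8 kcal/mol reaction energy in electronic energy between the separate, relaxed molecules of the two sides at ωB97M-V/def2-TZVP//B3LYP-D3(BJ)/def2-SVP in the gas phase.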